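Groups at the reacting atoms, straight off the drawing. The diazo compound `CC[C:9](C)=[N+:6]=[N-:5]` has an ethyl group and a methyl group on C9, and C9 is doubly bonded to N6, which carries the positive formal charge; N5, at the end of the chain, carries the negative one. The alkyne `C[C:4]#[C:8]C=O` has a methyl group on C4 and an aldehyde group on C8, with the triple bond C4-C8 between them. The product side is one molecule, `CC[C@@:9]1(C)[N:6]=[N:5][C:8](C=O)=[C:4]1C`.

The step drawn here, read from left to right, is a 1,3-dipolar cycloaddition of a diazo compound to an alkyne.

On the product side C9-C4 is a new bond, joining C9 to the methyl-bearing carbon, and N5-C8 is a new bond, joining the end nitrogen to the aldehyde-bearing carbon. These two close a five-membered ring of C9, N6, N5, C8 and C4. No link between two atoms is gone. C9-N6 drops to a single bond. C4-C8 drops to a double bond. N6 and N5 are joined by a double bond in the ring and carry no formal charge. C9 has four different substituents, the ethyl group, the methyl group, N6 and C4, and the product is drawn with a defined configuration there.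

Electronic energies in the gas phase are used throughout; one set of geometries, optimised at B3LYP-D3(BJ)/def2-SVP, serves both levels; reaction energies are differences between the separate, relaxed molecules of the two sides. At B3LYP-D3(BJ)/def2-SVP this step's reaction energy is -60.5 kcal/mol; at B3LYP-D3(BJ)/def2-TZVP it is -54.6 kcal/mol: the reaction energy shifts by +5.9 kcal/mol. In this class, with 479 steps counted, the median shift is +5.4 kcal/mol, with eight of ten between +4.5 kcal/mol and +7.5 kcal/mol; among those counted, this step lies inside that span. Given a further step of the class, add 5.4 kcal/mol to the value at B3LYP-D3(BJ)/def2-SVP, and the result estimates its reaction energy at B3LYP-D3(BJ)/def2-TZVP, allowing 2.1 kcal/mol, that span's farthest reach from its median; what the margin covers is the shift's spread among the counted steps, not the error of either level. On this step: -60.5 kcal/mol plus 5.4 kcal/mol gives -55.1 kcal/mol; the calculation at B3LYP-D3(BJ)/def2-TZVP has -54.6 kcal/mol, a gap of 0.5 kcal/mol, inside the margin. For steps of this kind the more reliable ωB97M-V/def2-TZVP puts the reaction energy about 8 kcal/mol lower than B3LYP-D3(BJ)/def2-TZVP does, which would make it about -63 kcal/mol for this step.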